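Bonds to make and break in `CC[C:7](=[O:6])/[CH:3]=[C:8](/C)[O:2][CH:9]=O>>CC/[C:7]([O:6][CH:9]=O)=[CH:3]/[C:8](C)=[O:2]`: O6-C9 forms, O2-C9 breaks. The rest is a reshuffling along the chain between those two oxygens. C7-C3 rises to a double bond and C8-O2 rises to a double bond, while O6-C7 drops to a single bond and C3-C8 drops to a single bond.

Reading the atoms: in the reactant, O6 is the ketone oxygen on C7, and O2 is the single-bonded oxygen on C8 that carries C9. C9 has its hydrogen and its own double-bonded oxygen on both sides, and neither of those is touched. O2 and O6 are linked through the three carbons C8, C3 and C7. C7 keeps the ethyl group and C8 keeps the methyl group, so the product is an isomer of the reactant and the two sides are different compounds.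

As drawn, from left to right, this step is a 1,5-shift of an acyl group between the two oxygens of an enol ester of a 1,3-dicarbonyl compound.

Note for later: the saddle point and the minima on both sides were optimised at B3LYP-D3(BJ)/def2-SVP in gas phase, and B3LYP-D3(BJ)/6-31G(d) and B3LYP-D3(BJ)/def2-TZVP are single points on those structures. Open questions: How high is the saddle point above the reactant? How far does that number differ from level to level, with the structures kept? And what energy separates the two sides? Unless something else is named, an energy here is an electronic energy at B3LYP-D3(BJ)/def2-SVP in the gas phase, and a barrier is counted from the reactant at its lowest located minimum.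

Shifts go down before barriers in these notes. Start with the two single-point levels, in the order named above. Going from B3LYP-D3(BJ)/def2-SVP to B3LYP-D3(BJ)/6-31G(d)//B3LYP-D3(BJ)/def2-SVP, in electronic energy in the gas phase, moves the barrier, counted from the reactant at its lowest located minimum, by 0.7 kcal/mol, which counts as about the same. Now the other basis set. Going from B3LYP-D3(BJ)/def2-SVP to B3LYP-D3(BJ)/def2-TZVP//B3LYP-D3(BJ)/def2-SVP, in electronic energy in the gas phase, moves the barrier, counted from the reactant at its lowest located minimum, by 0.6 kcal/mol, which counts as about the same.

Next, the barrier values themselves, with the geometry's own level in front and then the same order. Keeping the structures of the saddle point and of the minima on both sides as B3LYP-D3(BJ)/def2-SVP gave them, the barrier in electronic energy above the reactant at its lowest located minimum in the gas phase is 11.4 kcal/mol at B3LYP-D3(BJ)/def2-SVP, 10.7 kcal/mol at B3LYP-D3(BJ)/6-31G(d) and 10.8 kcal/mol at B3LYP-D3(BJ)/def2-TZVP.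

Remaining question: what lies between the two sides of the step? The calculation assigns the step a reaction energy of 0.6 kcal/mol in electronic energy between the separate, relaxed molecules of the two sides at B3LYP-D3(BJ)/def2-SVP in the gas phase. Next in the notes goes a reaction energy of 0.3 kcal/mol in electronic energy between the separate, relaxed molecules of the two sides at B3LYP-D3(BJ)/6-31G(d)//B3LYP-D3(BJ)/def2-SVP in the gas phase. The entry to close with is a reaction energy of 0.4 kcal/mol in electronic energy between the separate, relaxed molecules of the two sides at B3LYP-D3(BJ)/def2-TZVP//B3LYP-D3(BJ)/def2-SVP in the gas phase.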